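Start with what the drawing shows: `O=[C:9]1[CH:8]=[CH:3][C@:6]1(F)C1OCCO1>>O=[C:9]=[CH:8]/[CH:3]=[C:6](\F)C1OCCO1`. What sits on the reacting atoms? The reactant is a four-membered ring ketone. C9 carries the carbonyl oxygen, and C8 and C3 each carry one hydrogen. C6 carries a fluorine and a five-membered ring with two oxygen atoms, attached through the carbon between those oxygens.

As drawn, from left to right, this step is an electrocyclic ring opening of a cyclobutenone to a vinylketene.

Which bonds have to change? C9-C6 breaks, C9-C8 rises to a double bond, C3-C6 rises to a double bond and C8-C3 drops to a single bond.

What would one expect from the structures alone? The forecaster inferred that the fluorine rotates inward and the oxygen-bearing ring outward. It reasoned that fluorine on a breaking carbon prefers the outward motion. The forecaster judged that forcing it inward would cost extra activation. It argued that the outward motion of the other group would give no compensation. The forecaster expected a barrier above that of the unsubstituted ring. For the end of the step, the forecaster argued that fluorine stabilizes the tetrahedral carbon of the reactant more than the planar vinyl carbon of the product. It thought that the inward fluorine would sit uncomfortably close to the hydrogen on C8 and the ketene unit. The forecaster concluded that the opening should be endothermic and more so than for the unsubstituted ring.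

A number needs a frame before it can be trusted: unless something else is named, an energy here is an electronic energy at ωB97M-V/def2-TZVP on geometries from B3LYP-D3(BJ)/def2-SVP in the gas phase, and a barrier is counted from the reactant at its lowest located minimum. How high is the saddle point, then? The calculation gives a barrier in electronic energy above the reactant at its lowest located minimum at ωB97M-V/def2-TZVP//B3LYP-D3(BJ)/def2-SVP in the gas phase that comes to 36.1 kcal/mol. On the height of this climb, the blind forecast of 37.0 kcal/mol for the barrier in electronic energy above the reactant at its lowest located minimum at ωB97M-V/def2-TZVP//B3LYP-D3(BJ)/def2-SVP in the gas phase lies 0.9 kcal/mol over the calculated value and counts as a hit.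

Does that figure survive a change of method? With the saddle point and the minima on both sides kept as optimised at B3LYP-D3(BJ)/def2-SVP, the barrier in electronic energy above the reactant at its lowest located minimum in the gas phase comes to 32.9 kcal/mol at B3LYP-D3(BJ)/def2-SVP, 36.5 kcal/mol at M06-2X/6-31G(d), 37.9 kcal/mol at ωB97X-D/def2-SVP and 36.1 kcal/mol at ωB97M-V/def2-TZVP. How far does each of the other two levels stand from the one that supplied the geometries? Set against B3LYP-D3(BJ)/def2-SVP, M06-2X/6-31G(d)//B3LYP-D3(BJ)/def2-SVP raises the barrier, counted from the reactant at its lowest located minimum, by 3.6 kcal/mol, both in electronic energy in the gas phase. Set against B3LYP-D3(BJ)/def2-SVP, ωB97X-D/def2-SVP//B3LYP-D3(BJ)/def2-SVP raises the barrier, counted from the reactant at its lowest located minimum, by 5.1 kcal/mol, both in electronic energy in the gas phase.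

What does a surrounding medium do? Going from the gas phase to a conductor-like polarizable continuum model of acetonitrile at B3LYP-D3(BJ)/def2-SVP, in electronic energy, raises the barrier, counted from the reactant at its lowest located minimum, by 1.2 kcal/mol. Going from the gas phase to the SMD (solvation model based on density) continuum model of acetonitrile at B3LYP-D3(BJ)/def2-SVP, in electronic energy, raises the barrier, counted from the reactant at its lowest located minimum, by 1.6 kcal/mol. The second solvent remains to be checked. Going from the gas phase to a conductor-like polarizable continuum model of toluene at B3LYP-D3(BJ)/def2-SVP, in electronic energy, moves the barrier, counted from the reactant at its lowest located minimum, by 0.7 kcal/mol, which counts as about the same. Going from the gas phase to the SMD (solvation model based on density) continuum model of toluene at B3LYP-D3(BJ)/def2-SVP, in electronic energy, raises the barrier, counted from the reactant at its lowest located minimum, by 1.1 kcal/mol.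

Where does the step lead? The path ends with a reaction energy of -4.3 kcal/mol in electronic energy between the minima at the two ends of the path at ωB97M-V/def2-TZVP//B3LYP-D3(BJ)/def2-SVP in the gas phase. The calculation adds a reaction energy of -4.4 kcal/mol in electronic energy between the separate, relaxed molecules of the two sides at ωB97M-V/def2-TZVP//B3LYP-D3(BJ)/def2-SVP in the gas phase. The step also shows a reaction energy of -7.8 kcal/mol in electronic energy between the minima at the two ends of the path at B3LYP-D3(BJ)/def2-SVP in the gas phase. The blind forecast of 9.0 kcal/mol for the reaction energy in electronic energy between the separate, relaxed molecules of the two sides at ωB97M-V/def2-TZVP//B3LYP-D3(BJ)/def2-SVP in the gas phase lies 13.4 kcal/mol over the calculated value.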